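In the reactant `C[C:6]1(C)[CH:2]=[C:4](c2cccc(Cl)c2)[CH:8]=[CH:5][S:7]1`, two methyl groups sit on C6, the ring carbon bonded to S7, and a phenyl ring with a chlorine atom at its meta position sits on C4. The product is `C[C:6](C)=[CH:2]/[C:4](c1cccc(Cl)c1)=[CH:8]\[CH:5]=[S:7]`. As drawn, from left to right, this step is a six-electron ring opening of a 2H-thiopyran, in which the bond from sulfur to the saturated ring carbon breaks, to an open-chain thiocarbonyl compound with a cis middle double bond.

The reactant is a six-membered ring of one sulfur atom and five carbon atoms. Within that ring, S7 is singly bonded to C6 and to C5, C6 is singly bonded to C2, C2 is doubly bonded to C4, C4 is singly bonded to C8, and C8 is doubly bonded to C5. Each of C2, C8 and C5 carries one hydrogen, C4 carries none, and S7 has no substituent. The product has no ring apart from the chlorinated phenyl ring. Its backbone is a chain of the atoms C6, C2, C4, C8, C5 and S7, in that order, with C6 and S7 as the two ends. S7-C6 is gone from the product side, and no two atoms that are unbonded in the reactant are bonded in the product. S7-C5 rises to a double bond, which leaves S7 with C5 as its one partner. C6-C2 rises to a double bond, and C6 at its end of the chain is bonded to the two methyl groups and to C2. C2-C4 drops to a single bond. C4-C8 rises to a double bond. C8-C5 drops to a single bond.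

The two levels differ in how the energy is computed, not in the structures: the geometries are those of B3LYP-D3(BJ)/def2-SVP; each reaction energy is taken between the reactant and the product, each at its lowest located minimum; all energies are electronic energies in the gas phase. The reaction energy of this step is 13.3 kcal/mol at B3LYP/def2-SVP, 14.5 kcal/mol at B3LYP-D3(BJ)/def2-SVP; that is a shift of +1.2 kcal/mol. Within the class, over 290 counted steps, the median shift is +2.7 kcal/mol and eight of ten fall between +1.4 kcal/mol and +4.0 kcal/mol; this step is among those counted and lies under that span. For a further step of this class, the class's rule gives that step's reaction energy at B3LYP-D3(BJ)/def2-SVP as the one at B3LYP/def2-SVP plus 2.7 kcal/mol; 1.3 kcal/mol is the margin, that span's farthest reach from its median; such a margin covers the move from one level to the other and says nothing of the error left at the second. This step by the rule: 13.3 kcal/mol plus 2.7 kcal/mol comes to 16.0 kcal/mol; the calculation at B3LYP-D3(BJ)/def2-SVP has 14.5 kcal/mol, a gap of 1.5 kcal/mol, outside the margin.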